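I start with the two molecules as drawn. The diene is `Cl[C:2]1=[CH:9][CH:1]=[CH:4]C1`, a five-membered ring with one methylene carbon. C2 carries the chlorine. C4, the other diene end, carries only hydrogen. C9 and C1 are the inner carbons. The partner is `O=C/[CH:6]=[CH:8]/C(F)(F)F`. Its double bond is C8-C6. C6 bears the aldehyde group, C8 bears the trifluoromethyl group, and the two groups are trans across the double bond.

Now the product, `O=C[C@@H:6]1[C@@H:4]2C[C@@:2](Cl)([CH:9]=[CH:1]2)[C@H:8]1C(F)(F)F`. I go through the labelled atoms one by one. C2-C8 forms, joining the chlorinated carbon to the carbon with the trifluoromethyl group. C4-C6 forms, joining the unsubstituted diene end to the carbon next to the aldehyde. C2-C9 drops to a single bond. C1-C4 drops to a single bond. C8-C6 drops to a single bond. C9-C1 rises to a double bond. Two new bonds, and the methylene carbon ends up as the bridge of a bicyclic product.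

At the saddle point the reacting atoms form a ring of six atoms. The diene is s-cis, and the approach here is exo.

I fix the convention and move on: energies are given in electronic energy at B3LYP-D3(BJ)/def2-SVP in the gas phase, unless something else is named, and a barrier is counted from the separated molecules. The saddle point and the minima on both sides were optimised there. Every other level is a single point on those structures.

How high is the barrier, and what does each of the other levels make of it? For this step, keeping the structures of the saddle point and of the minima on both sides as B3LYP-D3(BJ)/def2-SVP gave them, the barrier in electronic energy above the separated molecules in the gas phase is 3.9 kcal/mol at B3LYP-D3(BJ)/def2-SVP, 15.9 kcal/mol at B3LYP/6-31G(d), 7.4 kcal/mol at M06-2X/6-311+G(d,p), 1.7 kcal/mol at PBE0-D3(BJ)/def2-SVP and 11.6 kcal/mol at ωB97X-D/6-311+G(d,p).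

What about the reaction energy? At the geometry's own level the calculation gives a -30.7 kcal/mol reaction energy in electronic energy between the separate, relaxed molecules of the two sides at B3LYP-D3(BJ)/def2-SVP in the gas phase. Next I note a -19.8 kcal/mol reaction energy in electronic energy between the separate, relaxed molecules of the two sides at B3LYP/6-31G(d)//B3LYP-D3(BJ)/def2-SVP in the gas phase. Then comes a -33.4 kcal/mol reaction energy in electronic energy between the separate, relaxed molecules of the two sides at M06-2X/6-311+G(d,p)//B3LYP-D3(BJ)/def2-SVP in the gas phase. The fourth entry is a -40.4 kcal/mol reaction energy in electronic energy between the separate, relaxed molecules of the two sides at PBE0-D3(BJ)/def2-SVP//B3LYP-D3(BJ)/def2-SVP in the gas phase. The fifth is a -32.6 kcal/mol reaction energy in electronic energy between the separate, relaxed molecules of the two sides at ωB97X-D/6-311+G(d,p)//B3LYP-D3(BJ)/def2-SVP in the gas phase.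

Now the shifts of the barrier, in the same order of levels. In electronic energy in the gas phase, the change from B3LYP-D3(BJ)/def2-SVP to B3LYP/6-31G(d)//B3LYP-D3(BJ)/def2-SVP raises the barrier, counted from the separated molecules, by 12.0 kcal/mol. In electronic energy in the gas phase, the change from B3LYP-D3(BJ)/def2-SVP to M06-2X/6-311+G(d,p)//B3LYP-D3(BJ)/def2-SVP raises the barrier, counted from the separated molecules, by 3.5 kcal/mol. In electronic energy in the gas phase, the change from B3LYP-D3(BJ)/def2-SVP to PBE0-D3(BJ)/def2-SVP//B3LYP-D3(BJ)/def2-SVP lowers the barrier, counted from the separated molecules, by 2.2 kcal/mol. In electronic energy in the gas phase, the change from B3LYP-D3(BJ)/def2-SVP to ωB97X-D/6-311+G(d,p)//B3LYP-D3(BJ)/def2-SVP raises the barrier, counted from the separated molecules, by 7.7 kcal/mol.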